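`F/C=C/[CH:4]=[CH:6]\[CH:7]=[CH:2]/[CH2:3]C(F)(F)F`

Let us look at the two ends of this chain. C3 is a saturated carbon that carries the trifluoromethyl group and H3, and C4 at the far end carries the fluorovinyl group. Between them stand C2, C7 and C6. We write the step as `F/C=C/[CH:4]=[CH:6]\[CH:7]=[CH:2]/[CH2:3]C(F)(F)F>>F/C=C/[CH2:4]/[CH:6]=[CH:7]\[CH:2]=[CH:3]\C(F)(F)F`. The H3-C3 bond breaks and the H3-C4 bond forms. C3-C2 rises to a double bond and C7-C6 rises to a double bond, while C2-C7 drops to a single bond and C6-C4 drops to a single bond. As drawn, from left to right, this step is a [1,5]-sigmatropic hydrogen shift.

The forecaster reasoned that the reactant holds a conjugated triene that includes the fluorovinyl group. It reasoned that the product keeps only a diene beside an isolated alkene. That split should cost delocalization energy. A trifluoromethyl group on an alkene carbon was thought to be slightly destabilizing. The forecaster concluded that the step should be uphill. At the transition state a carbon-hydrogen bond should be substantially broken. The forecaster expected delocalization in the cyclic array to compensate only in part.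

Now we need a number. Energies are given in electronic energy at ωB97M-V/def2-TZVP//B3LYP-D3(BJ)/def2-SVP in the gas phase, unless something else is named, and a barrier is counted from the reactant at its lowest located minimum. For the climb to the saddle point, the calculation gives a barrier in electronic energy above the reactant at its lowest located minimum at ωB97M-V/def2-TZVP//B3LYP-D3(BJ)/def2-SVP in the gas phase that comes to 43.6 kcal/mol. The blind forecast of 37.0 kcal/mol for the barrier in electronic energy above the reactant at its lowest located minimum at ωB97M-V/def2-TZVP//B3LYP-D3(BJ)/def2-SVP in the gas phase lies 6.6 kcal/mol under the calculated value.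

Zero-point energy is the vibrational energy that a molecule keeps even in its lowest vibrational state. With that term we arrive at a barrier in electronic energy with zero-point energy above the reactant at its lowest located minimum at ωB97M-V/def2-TZVP//B3LYP-D3(BJ)/def2-SVP in the gas phase that comes to 40.0 kcal/mol. Enthalpy comes next, and here we find a barrier in enthalpy above the reactant at its lowest located minimum at ωB97M-V/def2-TZVP//B3LYP-D3(BJ)/def2-SVP in the gas phase that comes to 39.5 kcal/mol. Then we reach a barrier in free energy (harmonic, 1 atm) above the reactant at its lowest located minimum at ωB97M-V/def2-TZVP//B3LYP-D3(BJ)/def2-SVP in the gas phase that comes to 40.9 kcal/mol. Treating the low modes separately and moving the standard state, we have a barrier in free energy (low modes after Grimme, 1 M) above the reactant at its lowest located minimum at ωB97M-V/def2-TZVP//B3LYP-D3(BJ)/def2-SVP in the gas phase that comes to 40.6 kcal/mol.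

Now we keep the structures and change the method. With the saddle point and the minima on both sides kept as optimised at B3LYP-D3(BJ)/def2-SVP, the barrier in electronic energy above the reactant at its lowest located minimum in the gas phase comes to 41.7 kcal/mol at B3LYP-D3(BJ)/def2-SVP, 44.8 kcal/mol at B3LYP/6-31G(d), 43.8 kcal/mol at M06-2X/6-311+G(d,p), 43.5 kcal/mol at M06-2X/6-31G(d) and 43.6 kcal/mol at ωB97M-V/def2-TZVP.

Solvent comes last on our board. Going from the gas phase to a conductor-like polarizable continuum model of acetonitrile at B3LYP-D3(BJ)/def2-SVP, in electronic energy, raises the barrier, counted from the reactant at its lowest located minimum, by 1.2 kcal/mol. We turn to toluene. Going from the gas phase to a conductor-like polarizable continuum model of toluene at B3LYP-D3(BJ)/def2-SVP, in electronic energy, moves the barrier, counted from the reactant at its lowest located minimum, by 0.6 kcal/mol, which counts as about the same.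

Where does the step lead? The path ends with a reaction energy of 2.5 kcal/mol in electronic energy between the minima at the two ends of the path at ωB97M-V/def2-TZVP//B3LYP-D3(BJ)/def2-SVP in the gas phase. The calculation adds a reaction energy of 5.9 kcal/mol in electronic energy between the separate, relaxed molecules of the two sides at ωB97M-V/def2-TZVP//B3LYP-D3(BJ)/def2-SVP in the gas phase. The blind forecast of 5.0 kcal/mol for the reaction energy in electronic energy between the separate, relaxed molecules of the two sides at ωB97M-V/def2-TZVP//B3LYP-D3(BJ)/def2-SVP in the gas phase lies 0.9 kcal/mol under the calculated value and counts as a hit.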